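Start at the reactant end of the path, where every bond is as drawn in the two separate molecules: `COc1ccc([C:2]#[N+:4][CH2-:3])cc1.FC(F)(F)C[C:1]#[CH:9]>>COc1ccc([C:2]2=[N:4][CH2:3][C:1](CC(F)(F)F)=[CH:9]2)cc1`. The step drawn here, read from left to right, is a 1,3-dipolar cycloaddition of a nitrile ylide to an alkyne.

Left-hand molecule first, the nitrile ylide `COc1ccc([C:2]#[N+:4][CH2-:3])cc1`. The atoms that matter form a chain of three: C2, N4, C3. C2 is the nitrile carbon, drawn with a triple bond to N4, and its one substituent is an aryl ring: a benzene ring with a methoxy group para to C2. N4 stands in the middle of the chain, carries a formal positive charge and has no substituent of its own. C3 is the methylene end, with two hydrogens and a formal negative charge.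

Now the right-hand molecule, the alkyne `FC(F)(F)C[C:1]#[CH:9]`. It is a terminal alkyne. C9 is the end carbon and carries one hydrogen. C1 is the inner alkyne carbon and bears a methylene group, and that methylene group carries a trifluoromethyl group. Note for later: the atom next to C1 is the methylene carbon, and the fluorines stand further out on the side chain.

What has to change, reading the labels across the arrow: two bonds form. C2-C9 forms, joining the aryl-bearing end of the ylide to the hydrogen-bearing end of the alkyne. C3-C1 forms, joining the methylene end of the ylide to the alkyne carbon with the side chain. No atom leaves either molecule. C9-C1, a triple bond in the alkyne, is drawn as a double bond in the product `COc1ccc([C:2]2=[N:4][CH2:3][C:1](CC(F)(F)F)=[CH:9]2)cc1`. The carbon-nitrogen triple bond of the ylide is likewise drawn there as a double bond, and the formal charges are gone.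

Walking round the product: C2, N4, C3, C1, C9 and back to C2 make a five-membered ring with two double bonds in it. C2 keeps the aryl ring, C1 keeps the side chain, and C9, with its hydrogen, lies between those two carbons. C3 is now a ring methylene between N4 and C1.

Energies are electronic, at B3LYP-D3(BJ)/def2-SVP in the gas phase, counted from the complex of the two partners; how far a bond has come means the share made of its change in Wiberg bond order between the path's two ends. The barrier comes to 9.7 kcal/mol, the reaction energy to -89.0 kcal/mol. At the saddle point C2-C9 measures 2.44 Å (bond order 0.21) and C3-C1 measures 2.54 Å (bond order 0.19). At the saddle point the two forming bonds have come 18% of their way on the mean; its class, 207 steps computed alike, has a median of 19%, with eight of ten from 16% to 20%: this step lies inside that span. Up to a reaction energy of -86.8 kcal/mol, their median, these steps make up the more downhill half, with saddle points at a median of 18%; the other half at 19%: within a point of each other: in this class the two halves do not part; this step is of the more downhill half. Three classes computed alike, in the order of their median reaction energies, each with that median and with the median of how far the bonds have come at its saddle points: this step's own class, 207 steps: -86.8 kcal/mol, 19%; 30 steps of the kind a gas-phase four-centre addition of a single alcohol molecule across the carbonyl group of a ketene: -10.6 kcal/mol, 49%; 181 steps of the kind a 1,3-silyl shift of an allylsilane: +4.2 kcal/mol, 51%. A next step of this step's class has 3 points to allow for around the class's median: eight of ten or more of its steps keep within that.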